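Question: which bonds change, and between which named atoms, in the step `C[S@:3](=[O:5])[CH2:7][CH2:6]CCl>>C[S:3][OH:5].ClC[CH:6]=[CH2:7]`?

The step drawn here, read from left to right, is a sulfoxide syn elimination.

As drawn, the sulfur S3 carries a methyl group, the oxygen O5 and the methylene carbon C7, and it bears a stereo mark in the drawing. C7 carries two hydrogens and is bonded to C6. C6 is a second methylene carbon: it bears H6, one further hydrogen and a chloromethyl group. The chlorine stands on the carbon next to C6, outside the set of reacting atoms. The reactant `C[S@:3](=[O:5])[CH2:7][CH2:6]CCl` is a single molecule, and every atom in it is drawn without a formal charge. The reacting atoms are S3, O5, H6, C6 and C7, all within that one molecule.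

Five bonds change in this step. H6-O5 forms, and H6-C6 breaks: the hydrogen passes from carbon to oxygen. C7-S3 breaks, which separates the three-carbon chain from the sulfur. C6-C7 rises to a double bond, and S3-O5 drops to a single bond. The bond from sulfur to the methyl carbon and the carbon-chlorine bond stand on neither list and appear unchanged on the product side.

One molecule gives two. In methanesulfenic acid, `C[S:3][OH:5]`, S3 keeps its methyl group and O5 now bears the former H6; the drawing has no stereo mark at S3. In allyl chloride, `[CH2:7]=[CH:6]CCl`, the new double bond makes C7 a terminal methylene end, and C6 bears one hydrogen and the chloromethyl group.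

Gas phase, electronic energies, barriers from the reactant at its lowest located minimum; the geometries come from B3LYP-D3(BJ)/def2-SVP.

From B3LYP-D3(BJ)/def2-SVP to B3LYP-D3(BJ)/def2-TZVP this step's barrier goes from 24.4 kcal/mol to 30.9 kcal/mol: by +6.5 kcal/mol.

The 48 steps of its class computed alike show +6.5 kcal/mol in the median for that change, eight of ten between +5.8 kcal/mol and +7.3 kcal/mol: this step lies inside that span.

Add the class's median to a barrier at B3LYP-D3(BJ)/def2-SVP: in eight of ten or more of these steps the sum lay within 0.8 kcal/mol of the barrier at B3LYP-D3(BJ)/def2-TZVP; on a next step of the class allow for as much.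

On this step itself 24.4 kcal/mol with the median added gives 30.9 kcal/mol, 0.0 kcal/mol from the 30.9 kcal/mol at B3LYP-D3(BJ)/def2-TZVP: within that allowance; with nothing added the two barriers lie 6.5 kcal/mol apart; this step is one of the 48 steps counted.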